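`CC(=O)/[CH:4]=[N+:7](/C)[O-:1].FC(F)(F)C(F)(F)[CH:5]=[CH2:3]`

Student: What happens, bond by bond, when this nitrone meets this alkene, and how high is the barrier on the way?

Tutor: Begin with the ring of five atoms in which the bonds change: O1, N7, C4, C3 and C5. Here is the reaction as drawn: `CC(=O)/[CH:4]=[N+:7](/C)[O-:1].FC(F)(F)C(F)(F)[CH:5]=[CH2:3]>>CC(=O)[C@H:4]1[N:7](C)[O:1][C@H:5](C(F)(F)C(F)(F)F)[CH2:3]1`. As drawn, from left to right, this step is a 1,3-dipolar cycloaddition of a nitrone to an alkene.

Let us read the left-hand partner atom by atom. C4 is a carbon with one hydrogen; it carries a carbonyl group with a methyl group on it, and it stands double-bonded to N7. N7 carries a methyl group and O1, and as drawn N7 has a positive formal charge and O1 a negative one. So O1, N7 and C4 form the dipole, with N7 as its middle atom. The other partner is a two-carbon alkene: C3 is its methylene end, and C5 carries one hydrogen and the pentafluoroethyl group.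

Now compare the two sides of the drawing. Two new bonds form, C4-C3 and O1-C5, and these close the ring. C4-N7 drops to a single bond, and C3-C5 drops to a single bond. In the drawn product, C4 still carries the carbonyl group, C5 the pentafluoroethyl group, and N7 its methyl group, with both formal charges gone. The path taken here is the endo one, with the pentafluoroethyl group as reference group, and s-trans at the carbonyl group on C4.

Before we walk along the path, we need two conventions. Energies are given in electronic energy at B3LYP-D3(BJ)/def2-SVP in the gas phase, unless something else is named, and a barrier is counted from the complex of the two partners. The bond orders are of Wiberg's kind, in the IAO basis and the charges are IAO charges.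

Look at the two pairs that must join, C4 with C3 and O1 with C5. At 4% of the stretch of the path in which the bonds change the electronic energy at B3LYP-D3(BJ)/def2-SVP in the gas phase is 4.2 kcal/mol above the complex of the two partners, with C4-C3 at 2.72 Å (bond order 0.07), O1-C5 at 2.50 Å (0.07). The path has a single stage.

Where does the transition state lie? The transition state comes at 51% of the stretch of the path in which the bonds change. Judged by how far the bond changes have come, the transition state is early.

How high does the energy stand at that saddle point? In the calculation the climb comes out as a 13.2 kcal/mol barrier in electronic energy above the complex of the two partners at B3LYP-D3(BJ)/def2-SVP in the gas phase. Right beside it, the calculation has a 15.9 kcal/mol barrier in electronic energy above the complex of the two partners at ωB97M-V/def2-TZVP//B3LYP-D3(BJ)/def2-SVP in the gas phase.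

What separates C4 from C3 and O1 from C5 at that saddle point? At 51% of the stretch of the path in which the bonds change the electronic energy at B3LYP-D3(BJ)/def2-SVP in the gas phase is 13.2 kcal/mol above the complex of the two partners, with C4-C3 at 2.12 Å (bond order 0.42), O1-C5 at 2.08 Å (0.36).

Stay with the same two pairs, C4 with C3 and O1 with C5, on the product side of the saddle point. At 73% of the stretch of the path in which the bonds change the electronic energy at B3LYP-D3(BJ)/def2-SVP in the gas phase is 5.8 kcal/mol above the complex of the two partners, with C4-C3 at 1.82 Å (bond order 0.75), O1-C5 at 1.88 Å (0.62).

At 73% of that stretch the path is not yet at its end: the energy there lies 29.0 kcal/mol above the minimum at the product end of the path. For the whole step, the calculation gives a reaction energy in electronic energy between the minima at the two ends of the path at B3LYP-D3(BJ)/def2-SVP in the gas phase that comes to -23.2 kcal/mol.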